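To the forecaster the step looked like a double hydrogen transfer within one molecule. The reactant `[H]/N=C(\C[C:7]#[N:1])[CH2:9][NH2:4]` carries an aminomethyl group and a cyanomethyl group on the same imine carbon. The product `[H]/N=C(C/[CH:7]=[N:1]/[H])/[CH:9]=[N:4]\[H]` has two hydrogen atoms placed elsewhere. H9 leaves C9 and ends on C7. H4 leaves N4 and ends on N1. In the drawn structures C9-H9 breaks and N4-H4 breaks, while C7-H9 forms and N1-H4 forms.

How high would the climb be? The forecaster reasoned that the straight cyano group would have to bend to reach both hydrogen atoms. It reasoned that the chain between the two ends would have to fold up for this. The forecaster mistakenly thought that the bond from C9 to H9 had nothing to activate it, though C9 is in fact α to the imine and bears the amino group; it also thought that a hydrogen passed between two carbon atoms would get scant polar help. The forecaster argued that the imine next to C9 should ease the step somewhat. A demanding barrier was what it expected from all this.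

Where on the path would the saddle point lie? The forecaster judged that taking hydrogen from the amine and adding it to the cyano group should about cancel in energy. It concluded that the transition state should therefore stand in the middle of the path. For the geometry there, the forecaster pictured H9 pulled some way out from C9, and it pictured H4 still some way short of a finished bond to N1.

Now the calculation, beginning with the geometry. At the saddle point the reacting atoms form a ring of six atoms: C9, H9, C7, N1, H4 and N4. What has become of the bond that gives up H9? The optimised reactant has a C9-H9 distance of 1.10 Å at the reactant end of the path, and the saddle point has a C9-H9 distance of 1.41 Å at the transition state. The forecast of 1.40 Å for C9-H9 was 0.01 Å too short, which counts as a hit.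

What of the carbon that takes H9 up? The computed structure shows a C7-H9 distance of 1.29 Å, against a C7-H9 distance of 1.11 Å at the product end of the path.

The other hydrogen atom comes next. On the side of the amine the calculation finds an N4-H4 distance of 1.02 Å at the reactant end of the path and an N4-H4 distance of 1.45 Å at the transition state. On the side of the cyano nitrogen there is an N1-H4 distance of 1.26 Å. As for this length, the forecast of 1.30 Å for N1-H4 was 0.04 Å too long, which counts as a hit.

How far has each bond come? A word on the measures is needed here: bond orders are Wiberg bond orders in the IAO basis and charges are IAO charges. For the two bonds of H9, C9-H9 has made 58% of its change in bond order at the transition state, and C7-H9 has made 56% of its change in bond order. For the two bonds of H4, N4-H4 has made 60% of its change in bond order, and N1-H4 has made 59% of its change in bond order. Over the set, the four forming and breaking bonds have made 59% of their change in bond order on average. The four changes come with a synchronicity of 0.98 at the transition state, and the path has a single stage. The two heavy-atom bonds of the ring show a C9-N4 bond order of 1.42 at the transition state and a C7-N1 bond order of 2.22. On the place of the saddle point along the path, the blind forecast that the transition state would be central holds: this is a central transition state.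

Do the charges move while the hydrogen atoms cross? H9 goes through the step as H9 with a charge of 0.13 e at the reactant end of the path and H9 with a charge of 0.11 e at the transition state. The other one appears as H4 with a charge of 0.24 e at the reactant end of the path and H4 with a charge of 0.23 e at the transition state. Among the heavy atoms, the carbon that gives up H9 is C9 with a charge of -0.15 e at the reactant end of the path and C9 with a charge of -0.03 e at the transition state.

The energies remain. Their convention is this: barriers are counted from the minimum at the reactant end of the path; unless something else is named they are given in electronic energy, in the gas phase, at B3LYP-D3(BJ)/def2-SVP. Between the two ends the computed path has a reaction energy in electronic energy between the minima at the two ends of the path at B3LYP-D3(BJ)/def2-SVP in the gas phase that comes to 9.7 kcal/mol. At this level the step lies uphill of the forecaster's guess that the loss and the gain of hydrogen would about cancel in energy.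

How high is the climb, then? Two other functionals were applied to the same geometries. One yields a 96.3 kcal/mol barrier in electronic energy above the minimum at the reactant end of the path at M06-2X/def2-TZVP//B3LYP-D3(BJ)/def2-SVP in the gas phase. The other yields a 94.4 kcal/mol barrier in electronic energy above the minimum at the reactant end of the path at ωB97M-V/def2-TZVP//B3LYP-D3(BJ)/def2-SVP in the gas phase. The geometry's own method has an 87.7 kcal/mol barrier in electronic energy above the minimum at the reactant end of the path at B3LYP-D3(BJ)/def2-SVP in the gas phase. The blind forecast of 50.0 kcal/mol for the barrier in electronic energy above the minimum at the reactant end of the path at B3LYP-D3(BJ)/def2-SVP in the gas phase was 37.7 kcal/mol too low.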